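`C[C:4](C)=[S+:2][O-:1].Fc1c(F)c(F)c([C:7]#[CH:3])c(F)c1F>>C[C:4]1(C)[S:2][O:1][CH:3]=[C:7]1c1c(F)c(F)c(F)c(F)c1F`

`C[C:4](C)=[S+:2][O-:1].c1ccc([C:7]#[CH:3])nc1>>C[C:4]1(C)[S:2][O:1][CH:3]=[C:7]1c1ccccn1`

The two reactions drawn here belong to one class: read from left to right, each is a 1,3-dipolar cycloaddition of a sulfine (a thiocarbonyl oxide) to an alkyne.

The pentafluorophenyl member and the 2-pyridyl member share one sulfine, `C[C:4](C)=[S+:2][O-:1]`: C4 carries two methyl groups and a double bond to S2, and S2, with a formal positive charge, is bonded to O1, with a formal negative charge. They also share the reacting part of the alkyne, a terminal triple bond C7-C3 with a hydrogen on C3. In both members two bonds form, C4-C7 and O1-C3, and no bond breaks. C4-S2 drops to a single bond, and C7-C3 drops to a double bond. The drawn products carry no formal charge on S2 or O1. The one group that is changed stands on C7, an atom that gains a bond. In the pentafluorophenyl member, `[CH:3]#[C:7]c1c(F)c(F)c(F)c(F)c1F`, it is a benzene ring carrying five fluorine atoms, with its remaining ring carbon bonded to C7. In the 2-pyridyl member, `[CH:3]#[C:7]c1ccccn1`, it is a pyridine ring bonded to C7 through the ring carbon next to nitrogen. Each product, `C[C:4]1(C)[S:2][O:1][CH:3]=[C:7]1c1c(F)c(F)c(F)c(F)c1F` and `C[C:4]1(C)[S:2][O:1][CH:3]=[C:7]1c1ccccn1`, holds a ring of five atoms, C4, S2, O1, C3 and C7, with a double bond between C7 and C3. The changed group remains on C7, a ring atom bonded to C4, which keeps its two methyl groups.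

Gaps of 1.0 kcal/mol or less are left uncalled; one set of geometries, from the gas phase, serves both media; the zero of both barriers is the separated molecules; the kind of energy and the level stay the same throughout: electronic energy, at B3LYP-D3(BJ)/def2-SVP. In the gas phase one finds a barrier of 10.5 kcal/mol for the pentafluorophenyl member and of 9.2 kcal/mol for the 2-pyridyl member; between the two lies a gap of 1.3 kcal/mol, the 2-pyridyl member being the lower. The pentafluorophenyl member's barrier stands at 12.3 kcal/mol and the 2-pyridyl member's at 11.9 kcal/mol in a conductor-like polarizable continuum model of toluene: the two lie 0.4 kcal/mol apart, too close to call. With the change of medium the pentafluorophenyl member's barrier moves by +1.8 kcal/mol and the 2-pyridyl member's by +2.7 kcal/mol; the gap, the 2-pyridyl member's barrier less the pentafluorophenyl member's, goes from -1.3 kcal/mol to -0.4 kcal/mol: a move of 0.9 kcal/mol. Over 562 counted pairs, made of 457 reactions of this class, a barrier's move has a median size of 1.6 kcal/mol, a gap's move one of 0.2 kcal/mol, and eight of ten gaps move by no more than 0.5 kcal/mol; among the 276 pairs with a called gap in the gas phase the order is the same in the conductor-like model of toluene for 243, the other way round for none and too close to call for 33; the count takes in this pair too. With a further pair of the class in view, the gap in the gas phase carries over to the conductor-like model of toluene as it is, within 0.5 kcal/mol in eight cases of ten; a barrier by itself moves by 1.6 kcal/mol in the median, at least twice as far as a gap (0.2 kcal/mol); these numbers are on the change of medium alone, not on how true the continuum model is. This pair's gap moves by 0.9 kcal/mol, beyond the allowance of 0.5 kcal/mol; the 2-pyridyl member has the lower barrier in the gas phase; in the conductor-like model of toluene the two are too close to call.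

How often such an estimate holds was counted on some computed cases of the class; for further cases it may hold less often.

A basis as small as def2-SVP describes oxidised sulfur poorly. Outside that comparison, on the same geometries, the more reliable ωB97M-V/def2-TZVP gives gas-phase barriers of 21.9 kcal/mol for the pentafluorophenyl member and 21.0 kcal/mol for the 2-pyridyl member.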